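The bonds to be made and broken can be read off the drawn reaction, `N#[C:3][NH:5][CH:9]=[O:4]>>[H]/[N:5]=[CH:9]/[O:4][C:3]#N`. Sorted by what happens to the bonds, this step stands with steps that start from one molecule, from two public data sets, recomputed alike, in which likewise a carbon-oxygen bond forms, a carbon-nitrogen bond breaks, a carbon-nitrogen single bond becomes a double bond and a carbon-oxygen double bond becomes a single bond. The class takes in which changing bonds share an atom and leaves out all else in a structure; in size the members go up to 10 non-hydrogen atoms. Between the labelled atoms, C3-O4 is the bond to be made and N5-C3 the bond to be broken. N5-C9 rises to a double bond, and C9-O4 drops to a single bond. The reactant is a formamide with a cyano group on its nitrogen, uncharged as drawn and without a ring. C3 is the cyano carbon, triply bonded to a terminal nitrogen that carries no label and singly bonded to N5. N5 stands between C3 and C9 and bears one hydrogen. C9 is the formyl carbon, with one hydrogen of its own and a double bond to O4, a terminal oxygen. At the saddle point the reacting atoms C3, N5, C9 and O4 form a ring of four atoms. The product carries the cyano group on oxygen: O4 links C3 to C9, and N5, with its hydrogen, is an imine nitrogen on C9. Barriers from the minimum at the reactant end of the path, in electronic energy, in the gas phase, on geometries optimised at B3LYP-D3(BJ)/def2-SVP. Between B3LYP-D3(BJ)/def2-SVP and ωB97M-V/def2-TZVP this step's barrier moves by -2.4 kcal/mol: from 60.2 kcal/mol to 57.8 kcal/mol. Over 122 steps of the class, computed alike, that change has a median of -1.3 kcal/mol; its middle eight tenths run from -2.6 kcal/mol to +2.0 kcal/mol: this step lies inside that span. Here the allowance outweighs the class's median move, -1.3 kcal/mol; take the barrier at B3LYP-D3(BJ)/def2-SVP of a next step computed alike and add the median of its class; the barrier at ωB97M-V/def2-TZVP should lie within 3.3 kcal/mol of that: of the steps counted, eight of ten or more bear that out. This step's own barriers, 60.2 kcal/mol at B3LYP-D3(BJ)/def2-SVP and 57.8 kcal/mol at ωB97M-V/def2-TZVP, differ by 2.4 kcal/mol; the sum with the median, 58.9 kcal/mol, is 1.1 kcal/mol off, within the allowance. This step is itself among the 122 steps counted.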